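We begin at the reactant end of the path, where every bond is as drawn on the left of the board. The step, with labels on the reacting atoms, is `COC(=O)[CH:4]=[N+:5]=[N-:6].c1coc([C:8]#[CH:2])n1>>COC(=O)[C@H:4]1[N:5]=[N:6][C:8](c2ncco2)=[CH:2]1`. The step drawn here, read from left to right, is a 1,3-dipolar cycloaddition of a diazo compound to an alkyne.

On the left we have two molecules. In the one with the ester group, C4 carries that group and a hydrogen and is double-bonded to N5. N5 bears a formal plus charge and is double-bonded to the terminal N6, which bears a formal minus charge. So the chain C4, N5, N6 is the three-atom unit of this molecule. In the other molecule, C8 and C2 are joined by a triple bond. C2 is the terminal carbon and carries a hydrogen, while C8 carries the five-membered ring with its oxygen and its nitrogen.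

Now we read the right-hand side. Two bonds form: C4-C2 is one new bond, N6-C8 the other. The atoms C4, N5, N6, C8 and C2 make up a ring of five atoms there, and both formal charges are gone from the drawing. C4-N5 drops to a single bond, and C2-C8 is a double bond in the drawing on the right. C4 keeps its hydrogen and its ester group, and C8 keeps its ring.

Three things stay open in this drawing, and we take each as the path reaches it. We need two conventions for that. Unless something else is named, an energy here is an electronic energy at B3LYP-D3(BJ)/def2-SVP in the gas phase, and a barrier is counted from the complex of the two partners. By bond order is meant the Wiberg bond order in the IAO basis.

We keep our eyes on the distances C4-C2 and N6-C8. At 25% of the stretch of the path in which the bonds change the electronic energy at B3LYP-D3(BJ)/def2-SVP in the gas phase is 21.5 kcal/mol above the complex of the two partners, with C4-C2 at 2.23 Å (bond order 0.26), N6-C8 at 2.43 Å (0.17).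

Where does the transition state lie? The transition state comes at 31% of the stretch of the path in which the bonds change.

How high does it stand? The climb to it comes out as a 22.0 kcal/mol barrier in electronic energy above the complex of the two partners at B3LYP-D3(BJ)/def2-SVP in the gas phase, beside a 23.4 kcal/mol barrier in electronic energy above the complex of the two partners at ωB97M-V/def2-TZVP//B3LYP-D3(BJ)/def2-SVP in the gas phase.

How far have the bond changes come at that saddle point? Judged by how far the bond changes have come at the transition state, 28% on average (under 40% early, over 60% late), the transition state is early; the per cent of the stretch says where it lies on the way, which is another measure.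

Do C4-C2 and N6-C8 change together or one after the other? Along the path C4-C2 changes before N6-C8. In the calculation, C4-C2 reaches half of its change at 41% of the stretch of the path in which the bonds change, and N6-C8 reaches half of its change at 56% of that stretch. The path runs in one stage.

We return to C4-C2 and N6-C8 near the right-hand side of the stretch. At 98% of the stretch of the path in which the bonds change the electronic energy at B3LYP-D3(BJ)/def2-SVP in the gas phase is 27.4 kcal/mol below the complex of the two partners, with C4-C2 at 1.52 Å (bond order 0.99), N6-C8 at 1.56 Å (0.98). At 98% of that stretch the path is not yet at its end: the energy there lies 11.9 kcal/mol above the minimum at the product end of the path. For the step, the calculation gives a -39.3 kcal/mol reaction energy in electronic energy between the minima at the two ends of the path at B3LYP-D3(BJ)/def2-SVP in the gas phase.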